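I start with what sits on the reacting atoms. In `[CH2:4]=[C:9](F)[CH:5]=[O:2]` the methylene end C4 is joined to C9, C9 carries the fluorine, and C9 is joined to the aldehyde carbon C5, with O2 as its oxygen. In `C/[CH:1]=[CH:3]/Sc1ccccc1` the double bond runs from C1, which carries the methyl group, to C3, which carries the phenylthio group through sulfur. I write the step out: `F[C:9](=[CH2:4])[CH:5]=[O:2].C/[CH:1]=[CH:3]/Sc1ccccc1>>C[C@H:1]1[CH2:4][C:9](F)=[CH:5][O:2][C@@H:3]1Sc1ccccc1`. Then I read the changes off the drawing. C4-C1 forms. O2-C3 forms. C5-O2 drops to a single bond, C1-C3 drops to a single bond, C4-C9 drops to a single bond, and C9-C5 rises to a double bond. The product is a six-membered ring with O2 in it and the phenylthio group on C3, next to that oxygen.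

As drawn, from left to right, this step is a hetero-Diels-Alder reaction of a heterodiene with an alkene. The group on the alkene carbon without the donor sits under the heterodiene's two inner atoms, and the donor group on the alkene points away from them.

Now my questions. How high is the barrier at the level that found the structures? What does a second functional give on those same structures? What does a second basis set give?

I fix the structures. The saddle point and the minima on both sides were optimised at B3LYP-D3(BJ)/def2-SVP. Every other level here is a single point on those structures. For the energies, energies are given in electronic energy at B3LYP-D3(BJ)/def2-SVP in the gas phase and a barrier is counted from the separated molecules, unless something else is named.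

The calculation puts the step at a 12.1 kcal/mol barrier in electronic energy above the separated molecules at B3LYP-D3(BJ)/def2-SVP in the gas phase. Over the step as drawn, the computed balance is a reaction energy of -30.7 kcal/mol in electronic energy between the separate, relaxed molecules of the two sides at B3LYP-D3(BJ)/def2-SVP in the gas phase.

Next I change the functional and keep the basis set. On the same structures I now have a 17.7 kcal/mol barrier in electronic energy above the separated molecules at ωB97X-D/def2-SVP//B3LYP-D3(BJ)/def2-SVP in the gas phase. The step as a whole comes to a reaction energy of -35.2 kcal/mol in electronic energy between the separate, relaxed molecules of the two sides at ωB97X-D/def2-SVP//B3LYP-D3(BJ)/def2-SVP in the gas phase. What separates this barrier from the first one? Set against B3LYP-D3(BJ)/def2-SVP, ωB97X-D/def2-SVP//B3LYP-D3(BJ)/def2-SVP raises the barrier, counted from the separated molecules, by 5.6 kcal/mol; both barriers are in electronic energy in the gas phase.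

Last I change the basis set as well. The calculation now shows a 21.5 kcal/mol barrier in electronic energy above the separated molecules at ωB97X-D/def2-TZVP//B3LYP-D3(BJ)/def2-SVP in the gas phase. For the whole step I write down a reaction energy of -27.8 kcal/mol in electronic energy between the separate, relaxed molecules of the two sides at ωB97X-D/def2-TZVP//B3LYP-D3(BJ)/def2-SVP in the gas phase. And the distance from the starting barrier? Set against B3LYP-D3(BJ)/def2-SVP, ωB97X-D/def2-TZVP//B3LYP-D3(BJ)/def2-SVP raises the barrier, counted from the separated molecules, by 9.4 kcal/mol; both barriers are in electronic energy in the gas phase.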